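Start with the azide `COC(=O)[N:5]=[N+:2]=[N-:1]`: its substituted nitrogen, N5, bears a methoxycarbonyl group, N2 stands in the middle of the chain, and the terminal nitrogen N1 carries no substituent. In the alkyne `C[C:8]#[C:6]c1cccnc1` the triple bond joins C8, which bears a methyl group, to C6, which bears a pyridine ring through one of its ring carbons. The azide has two distinct ends and the alkyne has two distinct carbons.

Two orientations are open to this pair. Path 1 is `COC(=O)[N:5]=[N+:2]=[N-:1].C[C:8]#[C:6]c1cccnc1>>COC(=O)[n:5]1[n:2][n:1][c:6](-c2cccnc2)[c:8]1C`: N5-C8 and N1-C6 form. Its product `COC(=O)[n:5]1[n:2][n:1][c:6](-c2cccnc2)[c:8]1C` has the pyridine ring on the carbon next to N1 and the methyl group on the carbon next to N5. Path 2 is `COC(=O)[N:5]=[N+:2]=[N-:1].C[C:8]#[C:6]c1cccnc1>>COC(=O)[n:5]1[n:2][n:1][c:8](C)[c:6]1-c1cccnc1`: N5-C6 and N1-C8 form. Its product `COC(=O)[n:5]1[n:2][n:1][c:8](C)[c:6]1-c1cccnc1` has the pyridine ring on the carbon next to N5 and the methyl group on the carbon next to N1. Each path makes two nitrogen-carbon bonds, and the paths differ only in which carbon goes to which nitrogen. Both products contain a ring of five atoms, three of them nitrogen and two of them carbon.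

The forecaster reasoned that the acyl group would drain electron density from the azide. It reasoned that electrons would then flow mainly from the alkyne into the azide, and it mistook N5 for the accepting end, which in an azide is the terminal nitrogen, N1. The forecaster thought that the conjugating aryl ring would push the larger share of the alkyne's filled orbital onto the carbon remote from it. It judged that C8 would therefore be the carbon best suited to begin bonding to N5. The forecaster argued that path 2 would set the pyridine ring beside the group on N5 and force one or both to twist out of conjugation. It expected that path 1 would put the small methyl group there and leave the ring conjugated next to N1. The forecaster thought that these two influences would reinforce each other. The forecaster expected that path 1 would have the lower barrier.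

Unless the sentence names something else, read every energy as electronic energy at ωB97M-V/def2-TZVP on geometries from B3LYP-D3(BJ)/def2-SVP in the gas phase and every barrier as measured from the separated molecules. The blind forecast that path 1 would have the lower barrier does not hold: the barrier in electronic energy above the separated molecules at ωB97M-V/def2-TZVP//B3LYP-D3(BJ)/def2-SVP in the gas phase on path 2, 21.9 kcal/mol, and that on path 1, 22.0 kcal/mol, are about the same. On the spacing of the two barriers, the barrier in electronic energy above the separated molecules at ωB97M-V/def2-TZVP//B3LYP-D3(BJ)/def2-SVP in the gas phase of path 1 and that of path 2 lie 0.1 kcal/mol apart, which counts as about the same, and path 2 and path 1 lie too close to name a winner.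

What do the two transition states look like? The forming bonds are the place to begin. Bond orders are Wiberg bond orders in the IAO basis and charges are IAO charges, at B3LYP-D3(BJ)/def2-SVP. The transition state is early in both paths. Where the methyl-bearing carbon meets the substituted nitrogen, N5-C8 stands at 20% of its change in bond order at the transition state of path 1, and N1-C6 stands at 23% of its change in bond order. At the transition state of path 1, N1-C6 and N5-C8 are about equally far along. Where the pyridine-bearing carbon meets the substituted nitrogen, N5-C6 stands at 18% of its change in bond order at the transition state of path 2, and N1-C8 stands at 27% of its change in bond order.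

For the two ends of the azide, the two paths are about the same in the charge on N5 and the charge on N1, all at the transition state. The alkyne carbons are the atoms to look at next, and one structure carries 0.04 e on C8 at the transition state of path 1 with -0.08 e on C6. The other structure carries -0.01 e on C6 at the transition state of path 2 with -0.02 e on C8.

The two products are a separate matter from the transition states, and here the reaction energy in electronic energy between the separate, relaxed molecules of the two sides at ωB97M-V/def2-TZVP//B3LYP-D3(BJ)/def2-SVP in the gas phase on path 2, -62.5 kcal/mol, is higher than that on path 1, -65.6 kcal/mol. The two paths can also be set side by side on the energies of the geometry step, where the barrier in electronic energy above the separated molecules at B3LYP-D3(BJ)/def2-SVP in the gas phase on path 2, 14.8 kcal/mol, and that on path 1, 15.3 kcal/mol, are about the same.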